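The opening thought on seeing `C[Si:5](C)(C)[C@@H:8]1[CH:9]=[CH:7][CH:3]=[C:2]1C1CC1>>C[Si:5](C)(C)[C@:2]1(C2CC2)[CH:8]=[CH:9][CH:7]=[CH:3]1` goes to the trimethylsilyl group, which has changed its ring carbon. The ring has five members on both sides. On the left the silicon stands on C8, which also carries a hydrogen, and the cyclopropyl group stands on the neighbouring C2. On the right C2 carries both groups, and C8 has joined the diene. Si5-C8 breaks and Si5-C2 forms.

The step drawn here, read from left to right, is a [1,5]-sigmatropic shift of a silyl group around a cyclopentadiene ring.

How hard should this be? The forecaster pictured one cyclic rearrangement in which the silicon would bridge C8 and C2 at the transition state. The forecaster reasoned that large, polarizable silicon would bond softly to carbon. It reasoned that accessible low-lying orbitals on silicon would stabilise the bridge. The forecaster expected such a bridge to keep the barrier down.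

What would the cyclopropyl group add? The forecaster argued that this group on C2 would lose its conjugation with the diene. It expected silicon and cyclopropyl to share one quaternary ring carbon at a cost in energy. The forecaster concluded that the shift should run somewhat uphill and that the barrier should stand above that of the ring without the cyclopropyl group.

What should the transition state look like? The forecaster expected both bonds to silicon to be stretched beyond a normal silicon-carbon single bond. It argued that the two groups meeting at C2 would push the silicon away from that carbon. The forecaster expected Si5-C2 to be slightly longer than Si5-C8 there. The forecaster concluded that the transition state would be central.

Now the bond that breaks. The computed path has an Si5-C8 distance of 1.94 Å at the reactant end of the path and an Si5-C8 distance of 2.20 Å at the transition state. The forecast of 2.32 Å for Si5-C8 is 0.12 Å longer than the calculated value and counts as a hit.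

Next comes the new bond. For this one the computed path has an Si5-C2 distance of 1.96 Å at the product end of the path and an Si5-C2 distance of 2.25 Å at the transition state. The forecast of 2.38 Å for Si5-C2 is 0.13 Å longer than the calculated value and counts as a hit. Set side by side, Si5-C2 at the transition state, 2.25 Å, is longer than Si5-C8, 2.20 Å.

How far have the two bonds come in terms of electrons? By bond order is meant the Wiberg bond order in the IAO basis, by charge the IAO charge, at B3LYP-D3(BJ)/def2-SVP. The optimised structure has Si5-C8 with a bond order of 0.40 at the transition state and Si5-C2 with a bond order of 0.35. Si5-C8 has covered 49% of the way to its product bond order, and Si5-C2 has covered 46% of the way to its product bond order. On average the two forming and breaking bonds stand at 48% of their change in bond order. The blind forecast that the transition state would be central holds: this is a central transition state. Si5-C8 and Si5-C2 are about equally far along at the transition state, and along the path Si5-C8 and Si5-C2 change together.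

What kind of path connects the two ends? The path has a single stage. Its saddle point has a single imaginary frequency of 274i cm-1. Si5-C8 makes up 49% of the stretching of the two forming and breaking bonds in the imaginary mode, and Si5-C2 makes up 51% of the stretching of the two forming and breaking bonds in the imaginary mode.

What happens inside the ring? In the drawing, C8-C9 and C3-C7 each rise to a double bond, while C2-C3 and C7-C9 each drop to a single bond. In the calculation the pair gaining double-bond character shows C8-C9 with a bond order of 1.33 at the transition state and C3-C7 with a bond order of 1.42. The other pair shows C2-C3 with a bond order of 1.34 and C7-C9 with a bond order of 1.46.

Where does the charge sit while the silicon travels? The silicon itself carries 1.12 e on Si5 at the reactant end of the path and 1.12 e on Si5 at the transition state. The carbon it leaves carries -0.36 e on C8 at the reactant end of the path and -0.25 e on C8 at the transition state. The carbon it reaches carries 0.00 e on C2 at the reactant end of the path and -0.07 e on C2 at the transition state.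

That leaves the energy of the step. For what comes now, unless something else is named, an energy here is an electronic energy with zero-point energy at ωB97M-V/def2-TZVP on geometries from B3LYP-D3(BJ)/def2-SVP in the gas phase, and a barrier is counted from the minimum at the reactant end of the path. The two ends of the path are linked by a 3.8 kcal/mol reaction energy in electronic energy with zero-point energy between the minima at the two ends of the path at ωB97M-V/def2-TZVP//B3LYP-D3(BJ)/def2-SVP in the gas phase.

How high is the pass between them? The calculation finds a barrier in electronic energy with zero-point energy above the minimum at the reactant end of the path at ωB97M-V/def2-TZVP//B3LYP-D3(BJ)/def2-SVP in the gas phase that comes to 15.5 kcal/mol. The blind forecast of 16.0 kcal/mol for the barrier in electronic energy with zero-point energy above the minimum at the reactant end of the path at ωB97M-V/def2-TZVP//B3LYP-D3(BJ)/def2-SVP in the gas phase lies 0.5 kcal/mol over the calculated value and counts as a hit.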